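`C[N+:8]([B-:3](F)(F)[CH2:5][C:7](c1c(F)c(F)c(F)c(F)c1F)=[CH2:2])=[CH2:1]>>C[N:8]([B:3](F)F)[CH2:1][CH2:2][C:7](c1c(F)c(F)c(F)c(F)c1F)=[CH2:5]`

`C[N+:8]([B-:3](F)(F)[CH2:5][C:7](c1ccccc1Cl)=[CH2:2])=[CH2:1]>>C[N:8]([B:3](F)F)[CH2:1][CH2:2][C:7](c1ccccc1Cl)=[CH2:5]`

Each of the two reactions drawn here, read from left to right, is a transfer of the allyl group from boron to the imine carbon within the adduct of an allylborane with an imine, over a ring of six, giving an aminoborane.

The single change between the two structures is the aryl ring on C7: the pentafluorophenyl member has fluorine on all five free ring carbons, and the 2-chlorophenyl member has one chlorine on a ring carbon next to the point of attachment and hydrogen on the other four. Everything else is drawn alike. Each starting molecule has a boron, B3, that carries two fluorines and the allyl chain and is bonded to the imine nitrogen N8. That nitrogen also carries a methyl group and a double bond to the methylene carbon C1. N8 has a formal plus charge and B3 a formal minus charge. The chain runs from B3 through the methylene C5 to C7, which has a double bond to the terminal methylene C2.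

In both members the new carbon-carbon bond C2-C1 forms and C5-B3 breaks. C7-C5 rises to a double bond, C2-C7 drops to a single bond, and N8-C1 drops to a single bond. C7 belongs to neither the bond that forms nor the bond that breaks. It stands next to C2 and next to C5, and the aryl group sits directly on this middle carbon of the allyl unit. The products carry no formal charges: N8 holds its methyl group, B3 with its two fluorines, and C1, and C1 is linked through C2 to C7, which holds the aryl group and the terminal methylene C5.

At 1.0 kcal/mol or less a gap counts as too close to call; one set of geometries, from B3LYP-D3(BJ)/def2-SVP, serves both kinds of energy, and the harmonic frequencies come from there too; either member's barrier starts from the reactant at its lowest located minimum; the level and the medium stay the same throughout: B3LYP-D3(BJ)/def2-SVP, in the gas phase; zero-point-corrected means that the zero-point energy of the harmonic vibrations is added to the electronic energy.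

In electronic energy, the pentafluorophenyl member has a barrier of 7.1 kcal/mol and the 2-chlorophenyl member one of 6.2 kcal/mol; at 0.9 kcal/mol apart the two are too close to call.

In the zero-point-corrected energy the barrier is 7.4 kcal/mol for the pentafluorophenyl member and 6.3 kcal/mol for the 2-chlorophenyl member; between the two lies a gap of 1.1 kcal/mol, the 2-chlorophenyl member being the lower.

With the change of the kind of energy the pentafluorophenyl member's barrier moves by +0.3 kcal/mol and the 2-chlorophenyl member's by +0.1 kcal/mol; the 2-chlorophenyl member's barrier less the pentafluorophenyl member's makes a gap of -0.9 kcal/mol before the change and of -1.1 kcal/mol after, a move of 0.2 kcal/mol.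

Taking the counted pairs of the class together, 101 pairs of 97 reactions, a single barrier moves by a median of 0.3 kcal/mol, the gap of a pair by a median of 0.1 kcal/mol, signs left aside; eight of ten gaps stay within 0.2 kcal/mol; where the gap is called in electronic energy, in 71 pairs, the order holds in the zero-point-corrected energy in 69, turns in none and is too close to call in 2; the count takes in this pair too.

As for a further pair of this class, what the gap is in electronic energy serves as the estimate in the zero-point-corrected energy, and eight of ten stay within 0.2 kcal/mol of that; against a gap's 0.1 kcal/mol, a barrier's own median move is 0.3 kcal/mol: twice as much or more; how true the harmonic treatment is lies outside these numbers.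

Worked on this pair: a move of 0.2 kcal/mol, within the allowance of 0.2 kcal/mol; and an order that cannot be called in electronic energy is called in the zero-point-corrected energy: the lower barrier is the 2-chlorophenyl member's.

How often such an estimate holds was counted on some computed cases of the class; for further cases it may hold less often.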